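On seeing `[H]/N=[C:1]1\[CH:2]=[CH:7][CH:5]1O`, the forecaster thought of a thermal electrocyclic opening of a four-membered ring. The drawn structures allow that reading. C1 carries the exocyclic imine nitrogen, C5 carries the hydroxyl group, and C2 and C7 share the ring double bond. In the product `N=[C:1]=[CH:2]/[CH:7]=[CH:5]/O` the ring is gone. C5-C1 breaks, C1-C2 rises to a double bond, C7-C2 drops to a single bond, and C5-C7 rises to a double bond.

How high should the climb be? The forecaster reasoned that the imine on C1 would stabilise the developing cumulene end of the chain. It reasoned further that the hydroxyl group on C5 would turn outward as the termini twist, and that its lone pair would then help the breaking bond. From these two effects the forecaster expected a barrier below that of a bare cyclobutene.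

How stretched should the breaking bond be, and where should the saddle point lie? The forecaster expected the release of energy to pull the transition state toward the reactant side. It also reasoned that an opening of this kind would need much stretching and twisting before the electrons reorganise. The forecaster concluded that the bond would be well past a normal single bond yet still partly intact, and that the transition state would be central.

Now the geometry. In the optimised ring the bond between the two substituted carbons starts with C5-C1 at 1.55 Å at the reactant end of the path. The saddle point, whose reacting atoms form a ring of four atoms, carries a single imaginary frequency of 630i cm-1 and has C5-C1 at 2.09 Å at the transition state. On this length, the forecast of 2.12 Å for C5-C1 came out 0.03 Å too long, which counts as a hit.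

What does the opening cost? One convention comes before the answer: energies are given in electronic energy at ωB97M-V/def2-TZVP//B3LYP-D3(BJ)/def2-SVP in the gas phase, unless something else is named, and a barrier is counted from the minimum at the reactant end of the path. The calculation finds a 31.1 kcal/mol barrier in electronic energy above the minimum at the reactant end of the path at ωB97M-V/def2-TZVP//B3LYP-D3(BJ)/def2-SVP in the gas phase. The blind forecast of 26.0 kcal/mol for the barrier in electronic energy above the minimum at the reactant end of the path at ωB97M-V/def2-TZVP//B3LYP-D3(BJ)/def2-SVP in the gas phase came out 5.1 kcal/mol too low.

How far have the four bonds come at the top? A definition is needed here: by bond order is meant the Wiberg bond order in the IAO basis, by charge the IAO charge, at B3LYP-D3(BJ)/def2-SVP. The breaking bond keeps a bond order of 0.44 for C5-C1 at the transition state, and C5-C1 stands at 57% of its change in bond order. Around the rest of the ring the computed structure shows a bond order of 1.30 for C5-C7, a bond order of 1.46 for C7-C2 and a bond order of 1.37 for C1-C2. As for the course of these changes, along the path the bonds change in one stage. That leaves the place of the saddle point on the path: the blind forecast that the transition state would be central holds: the transition state is central.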